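`c1cc(ccc1F)C(N1CCN(C(C[C@@H:5]([C:6]([N:3]2[CH2:2][C@H](C[C@H:4]2C#N)C)=[O:1])N)=O)CC1)c1ccc(cc1)F`

Every bond stays in place on both sides of this step, and the stereocentres at C4, at C5 and at the methyl-bearing ring carbon keep their configurations: `c1cc(ccc1F)C(N1CCN(C(C[C@@H:5]([C:6]([N:3]2[CH2:2][C@H](C[C@H:4]2C#N)C)=[O:1])N)=O)CC1)c1ccc(cc1)F`. The motion is a turn around the carbon-nitrogen bond of a tertiary amide. We read the amide off the board: O1 and C5 sit on C6, and C2 and C4 sit on N3. The acyl side turns against the ring side, and the pyrrolidine ring carries the whole of the nitrogen end. Its flanks are unlike: C2 is a ring methylene, whereas C4 holds the nitrile. On the acyl side, C5 bears an amino group and a chain that runs through a second amide into a piperazine, whose far nitrogen holds a carbon with a pair of fluorophenyl rings. The neural network potential OrbMol v2 provided both energies and geometries. Now we put our questions on the board. Which ring carbon faces O1 at each end of the turn? How far does C6-N3 stretch at the top? Does N3 stay flat there, or does it fold? Where do the ring carbons go relative to the carbonyl plane? What does the turn cost us? We start with the sides and then follow the angles. At the outset C2 stands on the side of O1, and at the finish C4 does. At the top the torsion angle O1-C6-N3-C4 comes to 68°; it is about -165° at the outset and about 10° at the finish. The dihedral angle O1-C6-N3-C2 runs from about -10° at the outset to -53° at the top and to about 180° at the finish. At the top C2 and C4 straddle the carbonyl plane and lean toward O1. Next we look at the axis and its nitrogen. At the top C6-N3 is 1.43 Å; it is 1.35 Å at the outset and 1.35 Å at the finish. The total of the bond angles around N3 goes from 357° at the outset to about 335° at the top and to 360° at the finish. We then check the bonds on C6. C6-O1 passes from 1.23 Å at the outset to 1.21 Å at the top and to 1.23 Å at the finish. At the top C6-C5 reads 1.52 Å; it is 1.53 Å at the outset and 1.52 Å at the finish. OrbMol v2 mimics ωB97M-V with def2-TZVPD. Now we write the energies beside the shapes. Counting starts at the starting minimum, with gas-phase electronic energy. The turn asks us for a climb of 18.4 kcal/mol to the saddle point. The path was traced from one starting conformer. The end lies at 0.4 kcal/mol against the start, which counts as level. Just one of the two paths over the top was followed.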